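Two bonds have to be made in `O=C1CC[N+:6](=[CH2:5])[N-:8]1.CS(=O)(=O)[C:7](C)=[CH2:9]>>CS(=O)(=O)[C@:7]1(C)[N:8]2C(=O)CC[N:6]2[CH2:5][CH2:9]1`: C5-C9 and N8-C7. Nothing is broken outright: C5-N6 drops to a single bond and C9-C7 drops to a single bond. The step drawn here, read from left to right, is a 1,3-dipolar cycloaddition of an azomethine imine to an alkene.

Take the two partners in turn. The first partner, `C=[N+]1CCC(=O)[N-]1`, holds a five-membered ring made of a carbonyl group, two methylene groups and two adjacent nitrogen atoms. In its labelled form, `O=C1CC[N+:6](=[CH2:5])[N-:8]1`, N6 carries the formal positive charge and a double bond to the methylene carbon C5 outside the ring, while N8 carries the formal negative charge and is bonded to the carbonyl carbon. The second partner, `CS(=O)(=O)[C:7](C)=[CH2:9]`, is an alkene: C7 bears a methyl group and the methylsulfonyl group, and C9 is the methylene end. The drawing pairs C5 with C9 and N8 with C7. The new ring holds C5, N6, N8, C7 and C9. In the product, `C[C@:7]1(S(C)(=O)=O)[CH2:9][CH2:5][N:6]2CCC(=O)[N:8]21`, two five-membered rings share two nitrogen atoms. C7 is now a stereocentre bonded to the methyl group, the methylsulfonyl group, N8 and C9. The transition state of this path has the endo shape. The drawing leaves open the timing of the two new bonds, and the position of the transition state with it.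

What follows is electronic energy at B3LYP-D3(BJ)/def2-SVP in the gas phase, with each barrier counted from the complex of the two partners, wherever nothing else is named. By bond order is meant the Wiberg bond order in the IAO basis.

Start with the atom pairs C5, C9 and N8, C7: the point at 26% of the stretch of the path in which the bonds change has an electronic energy at B3LYP-D3(BJ)/def2-SVP in the gas phase of 8.8 kcal/mol above the complex of the two partners, with 2.28 Å for C5-C9 (bond order 0.24), 2.52 Å for N8-C7 (0.14). Do C5-C9 and N8-C7 change together, or one after the other? Along the path C5-C9 changes before N8-C7. In figures, C5-C9 reaches half of its change at 40% of the stretch of the path in which the bonds change, and N8-C7 reaches half of its change at 65% of that stretch. Along the path the bonds change in one stage.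

Where does the transition state lie? 38% of the stretch of the path in which the bonds change lies before the transition state. At that saddle point the calculation finds a barrier that comes to 10.6 kcal/mol above the complex of the two partners, in electronic energy at B3LYP-D3(BJ)/def2-SVP in the gas phase. Beside it stands a barrier that comes to 14.5 kcal/mol above the complex of the two partners, in electronic energy at ωB97M-V/def2-TZVP//B3LYP-D3(BJ)/def2-SVP in the gas phase. How far have the forming bonds come at that point? The two forming bonds have made 34% of their change in bond order at the transition state, on average: by that measure (under 40% early, over 60% late) it is early; where it lies on the way, in per cent of the stretch, is another measure. Which of the two new bonds has come further there? C5-C9 is further along than N8-C7 at the transition state.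

Look next at C5-C9 and N8-C7: the point at 49% of the stretch of the path in which the bonds change has an electronic energy at B3LYP-D3(BJ)/def2-SVP in the gas phase of 7.7 kcal/mol above the complex of the two partners, with 1.84 Å for C5-C9 (bond order 0.69), 2.33 Å for N8-C7 (0.34). The path goes on beyond the point at 49% of that stretch: the energy there is still 37.8 kcal/mol above the minimum at the product end of the path. The step has a reaction energy of -30.1 kcal/mol between the minima at the two ends of the path, in electronic energy at B3LYP-D3(BJ)/def2-SVP in the gas phase.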